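`C/[N:4]=[C:9](\O)[N:8]=[C:2](N)N`

The bonds change within a ring of four atoms at the saddle point: N4, C9, N8 and C2. In the open reactant `C/[N:4]=[C:9](\O)[N:8]=[C:2](N)N` these atoms form a chain. N4 bears the methyl group and is drawn with a double bond to C9, which carries the hydroxyl group. C9 is linked by a single bond to N8, and N8 is drawn with a double bond to C2, the carbon that holds the two amino groups. The two ends of this chain, N4 and C2, are not bonded.

In the product `C[N:4]1[C:2](N)(N)[N:8]=[C:9]1O` they are. C2-N4 forms and closes a ring. C2-N8 drops to a single bond, C9-N8 rises to a double bond, and C9-N4 drops to a single bond. C2 then has four single bonds, all of them to nitrogen, while the methyl group stays on N4 and the hydroxyl group stays on C9. One bond forms, none breaks, and two double bonds of the chain become one double bond in the ring.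

The saddle point and the minima on both sides were optimised at B3LYP-D3(BJ)/def2-SVP in the gas phase; the other levels are single points on those geometries. As a convention, what follows is electronic energy at B3LYP-D3(BJ)/def2-SVP in the gas phase wherever nothing else is named, with each barrier counted from the minimum at the reactant end of the path. How high is the barrier of this ring closure, and by how much does the number move when the level changes?

The dispersion term comes first: at B3LYP-D3(BJ)/def2-SVP, in electronic energy, the D3(BJ) dispersion term moves the barrier, counted from the minimum at the reactant end of the path, by 0.3 kcal/mol, which counts as about the same. The other level changes functional and basis set alike: set against B3LYP-D3(BJ)/def2-SVP, M06-2X/def2-TZVP//B3LYP-D3(BJ)/def2-SVP lowers the barrier, counted from the minimum at the reactant end of the path, by 1.9 kcal/mol, both in electronic energy in the gas phase.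

Now the barriers themselves: on the geometries optimised at B3LYP-D3(BJ)/def2-SVP, the saddle point's and those of the minima on both sides, the barrier in electronic energy above the minimum at the reactant end of the path in the gas phase comes to 42.9 kcal/mol at B3LYP-D3(BJ)/def2-SVP, 43.2 kcal/mol at B3LYP/def2-SVP and 41.0 kcal/mol at M06-2X/def2-TZVP.

What does the ring closure cost between the two minima? The geometry's own level yields a reaction energy in electronic energy between the minima at the two ends of the path at B3LYP-D3(BJ)/def2-SVP in the gas phase that comes to 41.1 kcal/mol. With the dispersion term left out, the calculation finds a reaction energy in electronic energy between the minima at the two ends of the path at B3LYP/def2-SVP//B3LYP-D3(BJ)/def2-SVP in the gas phase that comes to 41.8 kcal/mol. The remaining single point returns a reaction energy in electronic energy between the minima at the two ends of the path at M06-2X/def2-TZVP//B3LYP-D3(BJ)/def2-SVP in the gas phase that comes to 36.4 kcal/mol.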